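`COC(=O)[C:5](C)=[N+:6]=[N-:1].Cl[C:8]#[CH:7]`

The ring I look for here has five atoms, C5, N6, N1, C7 and C8, and it is the ring that the reacting atoms form at the saddle point of this step: `COC(=O)[C:5](C)=[N+:6]=[N-:1].Cl[C:8]#[CH:7]>>COC(=O)[C@:5]1(C)[N:6]=[N:1][CH:7]=[C:8]1Cl`. The step drawn here, read from left to right, is a 1,3-dipolar cycloaddition of a diazo compound to an alkyne.

I start on the left of the arrow, with two molecules. The diazo compound `COC(=O)[C:5](C)=[N+:6]=[N-:1]` is a methyl ester. Its reacting chain of three atoms runs C5, N6, N1. C5 is the diazo carbon: it bears a methyl group and the ester group, with the carbonyl carbon of the ester bonded directly to it, and it is drawn with a double bond to N6. N6 carries the formal plus charge. N1, at the open end of the chain, carries the formal minus charge and has no other group on it. The alkyne `[CH:7]#[C:8]Cl` has just two carbons, C7 and C8, joined by a triple bond. C7 bears one hydrogen and C8 bears the chlorine.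

Now to what has to change. Two bonds form. C5-C8 forms between the diazo carbon and the alkyne carbon that holds the chlorine. N1-C7 forms between the end nitrogen and the alkyne carbon that holds the hydrogen. No bond is lost as drawn. C5-N6 drops to a single bond, and C8-C7 goes from a triple bond to a double bond. N6-N1 is drawn as a double bond on both sides of the arrow, and the formal charges on N6 and N1 are gone on the right.

The product `COC(=O)[C@:5]1(C)[N:6]=[N:1][CH:7]=[C:8]1Cl` is a ring closed through C5, N6, N1, C7 and C8. C5 has four different neighbours there: N6, C8, the methyl group and the ester group, and it is drawn with one defined configuration. C7 keeps its hydrogen and C8 keeps its chlorine. The chlorine-bearing carbon therefore ends up bonded to the carbon with the methyl and ester groups, and the hydrogen-bearing carbon ends up bonded to nitrogen. So the groups at the reacting atoms are these: methyl and ester on C5, chlorine on C8, hydrogen on C7, and nothing on N6 or N1 beyond the ring bonds.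

Energies are electronic, at B3LYP-D3(BJ)/def2-SVP in the gas phase, counted from the complex of the two partners; how far a bond has come means the share made of its change in Wiberg bond order between the path's two ends. This step's barrier is 18.9 kcal/mol and its reaction energy -45.9 kcal/mol. At the saddle point C5-C8 measures 2.27 Å (bond order 0.28) and N1-C7 measures 2.26 Å (bond order 0.28). The 233 steps of its class, computed alike, have a median of 27% for how far the two forming bonds have come at the saddle point, and eight of ten lie between 23% and 30%; here it is 26% on the mean: this step lies inside that span. Cut in two at their median reaction energy, -44.0 kcal/mol, these steps part so: the more downhill half has its saddle points at a median of 25%, the other half at 28%: in this class the bonds have come less far at the saddle points of the more downhill steps; this step is of the more downhill half. Three classes, computed alike and ordered by their median reaction energies, each with that median and, behind it, the median of how far the bonds have come at its saddle points: this step's class, 233 steps: -44.0 kcal/mol, 27%; a 1,3-dipolar cycloaddition of a diazo compound to an alkene, 657 steps: -23.3 kcal/mol, 34%; a loss of dihydrogen from a five-membered ring (a 1,4-elimination across the ring), 128 steps: +10.1 kcal/mol, 47%. In this step's class the bonds have come within 4 points of the class's median in eight of ten or more of the steps: so much to allow for on a next step of the class; less far the more downhill that next step is. At the more reliable ωB97M-V/def2-TZVP the median reaction energy for the 1,3-dipolar cycloaddition of a diazo compound to an alkene would be about -31 kcal/mol in place of -23.3 kcal/mol.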